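The bonds that have to be made and broken, named by their atom labels, can be read from the reaction as drawn: `C[Si](C)(C)C[C:9]([C-:7](C#N)[N+:6](C)=[CH2:1])=[O:8]>>C[Si](C)(C)C[C:9]1=[C:7](C#N)[N:6](C)[CH2:1][O:8]1`. The step drawn here, read from left to right, is a ring closure of an acyl azomethine ylide to a 4-oxazoline. On the left stands one open-chain molecule, neutral overall, with a formal positive charge on N6 and a formal negative charge on C7. N6 is double-bonded to the methylene carbon C1 and singly bonded to C7, and C7 is singly bonded to the carbonyl carbon C9, whose double bond runs to the oxygen O8. On the right stands one molecule again, with no formal charge on any atom, and its ring has five members: O8, C1, N6, C7 and C9. The one new bond is C1-O8, joining the methylene carbon to the carbonyl oxygen. No bond is lost outright in the drawing. N6-C1 drops to a single bond, C9-O8 drops to a single bond, and C7-C9 rises to a double bond. At the reacting atoms, C1 bears two hydrogens, N6 a methyl group, C7 a cyano group and C9 a trimethylsilylmethyl group. Energies, geometries and harmonic frequencies alike come from B3LYP-D3(BJ)/def2-SVP, gas phase; in this class one molecule becomes another; the two reaction energies told here are taken between the reactant and the product, each at its lowest located minimum, as the product side's energy less the reactant side's; free energies are for ideal gases at 298.15 K, each species at 1 atm; the entropy term of a correction is minus that temperature times the change of entropy, so a loss of entropy gives it a plus sign. This step's reaction energy: -2.4 kcal/mol in electronic energy, -1.4 kcal/mol in free energy; the correction is +1.0 kcal/mol. The number of molecules stays the same, so translation and nearly all rotation carry over: the entropy term alone comes to +0.4 kcal/mol; the rest of the correction, +0.6 kcal/mol, is zero-point energy and thermal enthalpy. Taking every class together, over 17,607 computed steps in which one molecule becomes another, none larger than 26 non-hydrogen atoms, the corrections centre on a median of +0.1 kcal/mol, with four in five between -1.6 kcal/mol and +3.1 kcal/mol; without a class to go by, the rule by the count of molecules gives the estimate: the electronic reaction energy itself, with a margin of 3.0 kcal/mol. +1.3 kcal/mol is the median correction of 55 counted steps of this one class; four in five of them lie from +0.8 kcal/mol to +1.8 kcal/mol; the step told here stands inside that range. The reaction energy in free energy of a further step of this class is estimated as its electronic reaction energy plus 1.3 kcal/mol, the margin being 0.5 kcal/mol (how far that range reaches from its median: at least four in five of the counted steps stay within that margin); the two margins come from how far the corrections scatter; the error of the level itself is in neither. This step by the count of molecules: -2.4 kcal/mol unchanged, against -1.4 kcal/mol from the calculation, a gap of 1.0 kcal/mol, inside the count's margin of 3.0 kcal/mol. With the class known, -2.4 kcal/mol plus 1.3 kcal/mol comes to -1.1 kcal/mol, which leaves 0.3 kcal/mol to the computed -1.4 kcal/mol, inside the class's margin of 0.5 kcal/mol; the nearer estimate is the class's.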